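Let us put the reaction on the board and read it: `O1[C@@H](n2cc(c([nH:6][c:3]2=[O:8])=O)C)c2ccccc2[C@H]1CO.[OH2:4]>>n1([C@@H]2O[C@@H](c3c2cccc3)CO)cc(C)c(=O)[n:6][c:3]1[OH:8].[OH2:4]`. We begin with the neighbours of the reacting atoms. C3 is bonded to three atoms: the carbonyl oxygen O8, the ring nitrogen N6, and a second ring nitrogen that carries the bicyclic substituent with its hydroxymethyl group. N6 bears H6, and its other ring neighbour is a second carbonyl carbon. A methyl group sits on the ring as well. The water oxygen O4 carries H4.

Now we compare the two sides. In the product, O8 carries the former H4, O4 carries the former H6, and N6 has no hydrogen. So O8-H4 and H6-O4 form, while N6-H6 and H4-O4 break. The change drawn is a proton shift from a nitrogen to the oxygen of the carbonyl group beside it, with water carrying the proton.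

That leaves us with some open questions for the transition state. How far have the breaking bonds stretched? In the reactant we have N6-H6 measuring 1.02 Å in the path's first minimum and H4-O4 measuring 0.97 Å at the start of the path. The transition state has N6-H6 measuring 1.37 Å at the transition state and H4-O4 measuring 1.19 Å in the transition state.

And which of the forming bonds is the shorter there? H6-O4 in the transition structure, 1.15 Å, is shorter than O8-H4, 1.24 Å. For comparison, the product has O8-H4 at 1.00 Å at the path's end and H6-O4 measuring 0.98 Å in the path's last minimum.

Lengths of different bonds are hard to set side by side, so we want a second measure. For that, the Wiberg bond orders are those of GFN2-xTB. On the breaking side, the transition state shows a bond order of 0.31 for N6-H6 in the transition state and a bond order of 0.46 for H4-O4. On the forming side, we read a bond order of 0.38 for O8-H4 and a bond order of 0.55 for H6-O4. And what of the bonds around C3? There the computation gives a bond order of 1.37 for C3-N6 and a bond order of 1.31 for C3-O8.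

Next we ask how high the step is. For the energies, the zero is the complex of the two partners, in gas-phase free energy (Grimme's treatment of low modes, 1 atm and 298 K). Both energies and geometries stem from the neural network potential OrbMol v2. The potential approximates ωB97M-V/def2-TZVPD. A small network taught on like steps at the potential's target DFT level adjusted the electronic energies and left the geometries unchanged. The climb comes out as a barrier of 19.9 kcal/mol. And where does the step finish? The two sides differ by a 15.6 kcal/mol reaction energy, between the two end minima, with the products still together as one complex. One conformer and arrangement of the partners was followed, and a lower one is not ruled out. A hydrogen bond that is not drawn joins a hydroxyl hydrogen that stays on its atom to O8 at all three points. The correction enters the electronic energy only, and the thermal terms are the potential's own.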